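Look at the groups around the reacting atoms in `O=C(c1ccc(-n2cnc3c2nc(Cl)nc3N[CH:4]CO)cc1)N.COC(=O)[CH:2]=[CH2:3]>>c1(nc(N[C@@H:4]([CH2:3][CH:2]C(=O)OC)CO)c2c(n1)n(-c1ccc(C(=O)N)cc1)cn2)Cl`. In the substrate, C4 carries a hydroxymethyl group and an amine nitrogen, and that nitrogen sits on a fused ring system bearing chlorine. In the methyl acrylate, C2 carries the ester group and C3 is a bare methylene end. The drawing shows an attack of a carbon radical on an alkene that bears an acceptor group. One new bond forms, C4-C3, and C3-C2 drops to a single bond.

The forecaster reasoned that the nitrogen lone pair would make the radical at C4 a good match for the acrylate, and that polar charge transfer should lower the barrier. The forecaster expected the electron-poor ring to draw on that lone pair and to weaken the radical's nucleophilicity. The forecaster reasoned that this delocalisation would stabilise the radical and that some of it would be lost at the saddle point. Contacts between the bound partners should loosen for the attack, and that should add a little to the barrier. Tightening the soft motions between the partners should add a small free-energy penalty too. A sigma bond gained for a pi bond should release energy, so the forecaster expected an early transition state with a long C4-C3 distance.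

The computed saddle point has C4-C3 measuring 2.26 Å at the saddle point, beside C3-C2 at 1.36 Å in the transition state. The forecast of 2.32 Å for C4-C3 proved 0.06 Å too long. For comparison, the reactant side has C3-C2 of length 1.33 Å at the path's reactant end. The product side has C3-C2 of length 1.48 Å in the path's last minimum, along with a C4-C3 separation of 1.55 Å at the path's product end.

What is the barrier? Numbers mean gas-phase free energy (Grimme's treatment of low modes, 298 K, 1 atm), counted from the partners' complex, unless said otherwise. OrbMol v2 (a neural network potential) produced both geometries and energies. The attack of C4 on C3 faces a 10.0 kcal/mol barrier. The blind forecast of 8.0 kcal/mol for the barrier was 2.0 kcal/mol too low. For the whole step, the computation yields a reaction energy of -12.5 kcal/mol between the two end minima. The barrier is that of a single initial conformer. The potential mimics ωB97M-V with def2-TZVPD.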